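Start with what you can read off the drawing, class: `[CH2:7]=[NH+:2][CH2-:3].C[C:9]#[C:6]c1ccccn1>>C[C:9]1=[C:6](c2ccccn2)[CH2:3][NH:2][CH2:7]1`. The partner `[CH2:7]=[NH+:2][CH2-:3]` has C7 and C3 at its two ends, N2 between them, and no further group. The alkyne `C[C:9]#[C:6]c1ccccn1` has a methyl group on C9 and a 2-pyridyl ring on C6. C7-C9 and C3-C6 form, and a ring of five atoms closes. Now make one change: the pentafluorophenyl member has the alkyne `C[C:9]#[C:6]c1c(F)c(F)c(F)c(F)c1F`. Where does the change sit? The group on C6 is the one that differs, and C6 is an atom that gains a bond. The methyl group on C9 and the partner stay as drawn.

What would you forecast from the structures alone? The forecaster reasoned that the barrier would hang on how low the empty orbital of the alkyne would lie. The five fluorines should pull that orbital down strongly, and the 2-pyridyl group should do so more mildly. The forecaster concluded that the pentafluorophenyl member would have the lower barrier, and it expected a definite gap between the two members.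

One convention for all that comes now: unless something else is named, barriers are counted from the complex of the two partners and given in electronic energy, in the gas phase, at ωB97M-V/def2-TZVP//B3LYP-D3(BJ)/def2-SVP. On the order of the two members, the blind forecast that the pentafluorophenyl member would have the lower barrier holds: the barrier in electronic energy above the complex of the two partners at ωB97M-V/def2-TZVP//B3LYP-D3(BJ)/def2-SVP in the gas phase for the pentafluorophenyl member, 4.3 kcal/mol, is lower than that for the 2-pyridyl member, 11.5 kcal/mol. The blind forecast of 2.0 kcal/mol for the gap by which the pentafluorophenyl member would lie below the other, both barriers taken in electronic energy above the complex of the two partners at ωB97M-V/def2-TZVP//B3LYP-D3(BJ)/def2-SVP in the gas phase, came out 5.2 kcal/mol too small. Side by side in the calculation, the barrier in electronic energy above the complex of the two partners at ωB97M-V/def2-TZVP//B3LYP-D3(BJ)/def2-SVP in the gas phase of the 2-pyridyl member lies 7.2 kcal/mol above that of the pentafluorophenyl member.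

Now you look inside each transition state. Bond orders are Wiberg bond orders in the IAO basis and charges are IAO charges, at B3LYP-D3(BJ)/def2-SVP. How far along is each one? The transition state is early in both members. Next ask about C3-C6, the bond that forms at the changed carbon, then about C7-C9, and about the charges on their atoms. The two members are about the same in the mean share of their change in bond order that the two forming bonds have made, the charge on C7, the charge on C3, the charge on C6 and the synchronicity, all at the transition state. What about C9, the carbon with the methyl group? The calculation has -0.02 e on C9 at the transition state of the pentafluorophenyl member, beside -0.04 e on C9 at the transition state of the 2-pyridyl member.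

Where does each path end? The 2-pyridyl member ends in `CC1=C(c2ccccn2)CNC1` and the pentafluorophenyl member in `CC1=C(c2c(F)c(F)c(F)c(F)c2F)CNC1`. The reaction energy in electronic energy between the minima at the two ends of the path at ωB97M-V/def2-TZVP//B3LYP-D3(BJ)/def2-SVP in the gas phase for the 2-pyridyl member, -76.8 kcal/mol, is higher than that for the pentafluorophenyl member, -83.1 kcal/mol.

Last, how much hangs on the method? The 2-pyridyl member shows a 12.6 kcal/mol barrier in electronic energy above the complex of the two partners at B3LYP-D3(BJ)/def2-SVP in the gas phase for the 2-pyridyl member. The pentafluorophenyl member shows a 3.1 kcal/mol barrier in electronic energy above the complex of the two partners at B3LYP-D3(BJ)/def2-SVP in the gas phase for the pentafluorophenyl member.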